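The reactant end of this path is the hydroxy acid `C=[C:5]=[C:6](C)[CH:7](O)[C:2](=O)O`. In this structure C5 is doubly bonded both to the methylene end and to C6, so that three carbons stand in a row joined by two double bonds. C6 carries the methyl group and is joined by a single bond to C7. C7 carries the hydroxyl group and C2, the carbon of the carboxylic acid group. The other end of the path is `C=[C:5]([C:2](=O)O)/[C:6](C)=[CH:7]\O`, where C2 is attached to C5 and the hydroxyl group stands on a doubly bonded C7.

Setting the two drawings side by side, the carboxylic acid group has moved from C7 to C5. C2-C5 forms and C2-C7 breaks. C6-C7 rises to a double bond and C5-C6 drops to a single bond. The methylene end keeps its double bond to C5 in both drawings, the methyl group stays on C6, and the hydroxyl group stays on C7. No hydrogen changes its place. The reacting atoms C2, C5, C6 and C7 form a ring of four atoms at the transition state.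

Following this path calls for a common convention: barriers are counted from the minimum at the reactant end of the path; unless something else is named they are given in electronic energy, in the gas phase, at B3LYP-D3(BJ)/def2-SVP. For the bonds, the bond orders are of Wiberg's kind, in the IAO basis and the charges are IAO charges. Look at C2 and its two partners, C5 and C7: 4% into the stretch of the path in which the bonds change, the electronic energy at B3LYP-D3(BJ)/def2-SVP in the gas phase stands at 42.0 kcal/mol above the minimum at the reactant end of the path; C2-C5 is 2.27 Å long (bond order 0.10), C2-C7 is 1.62 Å long (0.86).

Where does the transition state lie? The transition state comes at 37% of the stretch of the path in which the bonds change. Judged by how far the bond changes have come at the transition state, 45% on average (under 40% early, over 60% late), the transition state is central; the per cent of the stretch says where it lies on the way, which is another measure. For the climb to this saddle point the calculation finds a barrier in electronic energy above the minimum at the reactant end of the path at B3LYP-D3(BJ)/def2-SVP in the gas phase that comes to 79.2 kcal/mol. Beside it stands a barrier in electronic energy above the minimum at the reactant end of the path at ωB97M-V/def2-TZVP//B3LYP-D3(BJ)/def2-SVP in the gas phase that comes to 80.9 kcal/mol.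

Do the two bonds at C2 change together, or one after the other? Along the path C2-C7 and C2-C5 change together.

Return now to C2 and its two partners: 100% into the stretch of the path in which the bonds change, the electronic energy at B3LYP-D3(BJ)/def2-SVP in the gas phase stands at 5.7 kcal/mol above the minimum at the reactant end of the path; C2-C5 is 1.51 Å long (bond order 0.93), C2-C7 is 2.61 Å long (0.04). At 100% of that stretch the path is not yet at its end: the energy there lies 25.0 kcal/mol above the minimum at the product end of the path. The step as drawn has a -19.3 kcal/mol reaction energy in electronic energy between the minima at the two ends of the path at B3LYP-D3(BJ)/def2-SVP in the gas phase.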